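Which bonds between the labelled atoms have to be made and which lost in `C[C:4]#[N+:5][S-:3].C/[CH:7]=[N:6]/c1ccc(Cl)cc1>>C[C:4]1=[N:5][S:3][N:6](c2ccc(Cl)cc2)[C@H:7]1C`, and what sits at those atoms? The step drawn here, read from left to right, is a 1,3-dipolar cycloaddition of a nitrile sulfide to an imine. This way round is one of two ways in which these two partners could add; calculation alone does not settle which way such partners take in an experiment. C4-C7 and S3-N6 have to be made, and they are the two new bonds of the product. No bond between the labelled atoms is lost outright. C7-N6, double in the imine, drops to a single bond. C4-N5, triple in the nitrile sulfide, stands as a double bond in the product. The nitrile sulfide carries a methyl group on C4, a formal positive charge on N5 and a formal negative charge on S3. In the imine, C7 bears a methyl group and one hydrogen, and N6 bears a para-chlorophenyl group. The product is a single molecule with no formal charges, built on a five-membered ring of one sulfur, two nitrogens and two carbons. C4-C7 joins the two carbons that bear methyl groups, and S3-N6 places the sulfur on the nitrogen that bears the aryl group. C7 is drawn as a stereocentre with one defined configuration. The comparison is of electronic energies in the gas phase; by reaction energy is meant the difference between the separate, relaxed molecules of the two sides; both levels are run on one set of geometries, from B3LYP-D3(BJ)/def2-SVP. For this step the calculation gives a reaction energy of -25.4 kcal/mol at B3LYP-D3(BJ)/def2-SVP and of -23.2 kcal/mol at B3LYP-D3(BJ)/def2-TZVP: a shift of +2.2 kcal/mol. Among the 69 steps counted for this class, the median shift is +5.1 kcal/mol and eight of ten fall between +3.6 kcal/mol and +6.6 kcal/mol; this step is not among those counted; it lies under that span. With a further step of this class in hand, add 5.1 kcal/mol to the value at B3LYP-D3(BJ)/def2-SVP, and the result estimates its reaction energy at B3LYP-D3(BJ)/def2-TZVP, usually to within 1.5 kcal/mol, as far as that span reaches from the median; it is the shift's spread that the margin measures: how near either level comes to the true value is another matter. Applied to this step, the rule turns -25.4 kcal/mol into -20.3 kcal/mol (plus 5.1 kcal/mol), against -23.2 kcal/mol at B3LYP-D3(BJ)/def2-TZVP, a gap of 2.9 kcal/mol, outside the margin.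

How often such an estimate holds was counted on some computed cases of the class; for further cases it may hold less often.

This step's reaction energy is better taken from ωB97M-V/def2-TZVP, which on the same geometries gives -32.6 kcal/mol.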